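`CC(=O)O[C@:4]1(C)[CH2:7][CH:5]=[N:8]1>>CC(=O)O/[C:4](C)=[N:8]/[CH:5]=[CH2:7]`

`C[C@@:4]1(c2ccc(C#N)cc2)[CH2:7][CH:5]=[N:8]1>>C/[C:4](c1ccc(C#N)cc1)=[N:8]\[CH:5]=[CH2:7]`

As drawn, from left to right, either reaction is a four-electron ring opening of a 1-azetine.

The acetoxy member and the 4-cyanophenyl member share one ring and one set of bond changes. Each reactant is a four-membered ring of three carbons and one nitrogen, with one double bond inside the ring. C4 is a quaternary carbon, bonded within the ring to N8 and C7, and it carries a methyl group in both members. C7 is a methylene carbon joined to C5, and C5 bears one hydrogen and is double bonded to N8. C7-C4 breaks, which opens the ring, and no new bond forms. C7-C5 rises to a double bond, N8-C4 rises to a double bond, and C5-N8 drops to a single bond. The one group that is changed stands on C4, an atom that loses a bond. In the acetoxy member it is an acetoxy group, attached through its single-bonded oxygen; in the 4-cyanophenyl member it is a benzene ring, attached through one ring carbon, with the cyano group on the opposite ring carbon. Each product is an open chain running C4, N8, C5, C7, with a methylene end at C7.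

The zero of both barriers is the reactant at its lowest located minimum; the numbers compared are electronic energies in the gas phase; both levels are asked on one set of geometries, optimised at B3LYP-D3(BJ)/def2-SVP; gaps of 1.0 kcal/mol or less are left uncalled.

The acetoxy member comes to a barrier of 28.8 kcal/mol at B3LYP/def2-SVP, the 4-cyanophenyl member to one of 31.2 kcal/mol; the acetoxy member's is the lower by 2.4 kcal/mol.

At B3LYP-D3(BJ)/def2-SVP the barrier is 28.8 kcal/mol for the acetoxy member and 31.1 kcal/mol for the 4-cyanophenyl member: the acetoxy member has the lower one, by 2.3 kcal/mol.

With the change of level the acetoxy member's barrier moves by 0.0 kcal/mol and the 4-cyanophenyl member's by -0.1 kcal/mol; the gap, the 4-cyanophenyl member's barrier less the acetoxy member's, goes from +2.4 kcal/mol to +2.3 kcal/mol: a move of 0.1 kcal/mol.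

For the 399 pairs counted in this class, which 336 reactions make up, the sizes of the moves have these medians: 0.3 kcal/mol for a barrier, 0.2 kcal/mol for a gap; for eight of ten gaps the move is 0.8 kcal/mol or less; among the 266 pairs with a called gap at B3LYP/def2-SVP the order is the same at B3LYP-D3(BJ)/def2-SVP for 254, the other way round for none and too close to call for 12; this pair is one of those counted.

With a further pair of the class in view, the gap at B3LYP-D3(BJ)/def2-SVP is usually found within 0.8 kcal/mol of the gap at B3LYP/def2-SVP; a single barrier moves further, though by less than twice as much: 0.3 kcal/mol in the median against 0.2 kcal/mol; none of these numbers says how accurate either level is.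

This pair's gap moves by 0.1 kcal/mol, within the 0.8 kcal/mol that eight of ten keep; the pair's order holds: the acetoxy member has the lower barrier at B3LYP/def2-SVP and at B3LYP-D3(BJ)/def2-SVP.

How often such an estimate holds was counted on some computed cases of the class; for further cases it may hold less often.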